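Notes to self on a forecast-versus-calculation check. The forecaster's first thought on seeing the structures was that this should be a dipolar cycloaddition onto a three-membered ring alkene. The forecaster reasoned that the ring double bond sits high in energy, and that turning its two carbons tetrahedral would release a lot of that energy. From there it reasoned that the reaction should be strongly exothermic and that the barrier should be low, below what a plain alkene would need. The forecaster thought that the carbon-carbon contact would be the tighter of the two at the saddle point, and that the oxygen-carbon contact would still be longer. Given the expected exothermicity, the forecaster concluded that the saddle point should come early, with both new bonds still long. For the barrier, it reasoned that counting from the pre-reactive complex would still leave an entropic cost in the free energy.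

Now the structures as drawn, so I can follow the labels later. The whole step is `Clc1ccccc1[C:7]#[N+:1][O-:8].C1[CH:3]=[CH:6]1>>Clc1ccccc1[C:7]1=[N:1][O:8][C@H:6]2C[C@@H:3]12`. For naming, partner A is `[O-:8][N+:1]#[C:7]c1ccccc1Cl`, which bears N1, C7 and O8, and partner B is `[CH:6]1=[CH:3]C1`, which bears C3 and C6. C7 carries the chlorophenyl ring and is triply bonded to N1, which carries O8. C3 and C6 are the two alkene carbons of the small ring and share one methylene carbon. C7-C3 forms and O8-C6 forms, so a five-membered ring closes and ends up fused to the three-membered one in `Clc1ccccc1[C:7]1=[N:1][O:8][C@H:6]2C[C@@H:3]12`. C7-N1 drops to a double bond and C3-C6 drops to a single bond. At the saddle point the reacting atoms form a ring of five atoms, and the path runs in one stage.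

Geometry comes next. The optimised saddle point has C7-C3 measuring 2.26 Å at the transition state. On that carbon-carbon distance, the forecast of 2.20 Å for C7-C3 was 0.06 Å too short, which counts as a hit. The other contact shows up as O8-C6 measuring 2.41 Å. The forecast of 2.40 Å for O8-C6 was 0.01 Å too short, which counts as a hit. For scale, the path finishes with C7-C3 measuring 1.49 Å at the product end of the path and O8-C6 measuring 1.41 Å. The vibration that carries the system across is a single imaginary frequency of 422i cm-1.

How far have the bonds come at that point? Convention for what follows: charges are IAO charges and bond orders are Wiberg bond orders in the IAO basis, at B3LYP-D3(BJ)/def2-SVP. In bond-order terms, C7-C3 has made 24% of its change in bond order at the transition state, and O8-C6 has made 18% of its change in bond order. The bonds already present in the two partners can be read alongside: the calculation finds a bond order of 2.09 for C7-N1, a bond order of 1.69 for C3-C6 and a bond order of 1.44 for O8-N1. As a single figure, on average the two forming bonds stand at 21% of their change in bond order. Where the saddle point sits on the path: the blind forecast that the transition state would be early holds: the transition state is early.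

Then the energies. Convention, to be noted once: barriers are counted from the complex of the two partners; unless something else is named they are given in free energy (harmonic, 1 M), in the gas phase, at ωB97M-V/def2-TZVP//B3LYP-D3(BJ)/def2-SVP. I want the cost of bending each partner into its saddle-point shape written down, and what the bent partners get back from each other. Bending the one with the chlorophenyl ring takes an electronic distortion energy of partner A of 13.6 kcal/mol at B3LYP-D3(BJ)/def2-SVP in the gas phase. Bending the small ring takes an electronic distortion energy of partner B of 3.9 kcal/mol at B3LYP-D3(BJ)/def2-SVP in the gas phase. What the two get back is an electronic interaction energy of -11.7 kcal/mol between the two distorted partners at the transition state at B3LYP-D3(BJ)/def2-SVP in the gas phase. The other end of the path lies at a -59.9 kcal/mol reaction energy in free energy (harmonic, 1 M) between the minima at the two ends of the path at ωB97M-V/def2-TZVP//B3LYP-D3(BJ)/def2-SVP in the gas phase. Two of the cheaper functionals are worth keeping for comparison when I come back to this. One of them yields a 13.8 kcal/mol barrier in free energy (harmonic, 1 M) above the complex of the two partners at B3LYP-D3(BJ)/def2-SVP in the gas phase. Another yields a 14.1 kcal/mol barrier in free energy (harmonic, 1 M) above the complex of the two partners at PBE0-D3(BJ)/def2-TZVP//B3LYP-D3(BJ)/def2-SVP in the gas phase. The reference number for these notes is a 16.4 kcal/mol barrier in free energy (harmonic, 1 M) above the complex of the two partners at ωB97M-V/def2-TZVP//B3LYP-D3(BJ)/def2-SVP in the gas phase. Set against that value, the blind forecast of 9.0 kcal/mol for the barrier in free energy (harmonic, 1 M) above the complex of the two partners at ωB97M-V/def2-TZVP//B3LYP-D3(BJ)/def2-SVP in the gas phase was 7.4 kcal/mol too low.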